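On seeing the two structures, one would first expect a reluctant pair. What exactly has to happen between them? The drawing is `CC[c:5]1o[cH:6][cH:8][cH:9]1.CC(=O)OC[CH:2]=[O:4]>>CC[C@:5]12O[C@H:6]([CH:8]=[CH:9]1)[C@H:2](COC(C)=O)[O:4]2`. The step drawn here, read from left to right, is a hetero-Diels-Alder reaction of a diene with a heterodienophile. Partner A is `CC[c:5]1[cH:9][cH:8][cH:6]o1`, which bears C5, C6, C8 and C9, and partner B is `CC(=O)OC[CH:2]=[O:4]`, which bears C2 and O4.

In the drawing C5 carries the ethyl group and the ring oxygen, C6 carries a hydrogen and the same oxygen, and C2 carries the acetoxymethyl group and is doubly bonded to O4. Two bonds form, C6-C2 and C5-O4. C2-O4 drops to a single bond, C6-C8 and C9-C5 each drop to a single bond, and C8-C9 rises to a double bond. In the product C5 bears both the ring oxygen and O4.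

What could somebody reason from this alone? The forecaster reasoned that the five-membered ring would have to give up its stabilisation. It reasoned that the aldehyde should be a weak dienophile. The forecaster judged that neither the ethyl group nor the acetoxymethyl group would bring strong activation, and that the barrier should carry all of these costs. How tight should the saddle point be? The forecaster argued that C2 should be the electrophilic end and that C6 should be the more nucleophilic end. On those terms C6-C2 should be the tighter contact, and C5-O4 should stay appreciably longer. The forecaster concluded that the step should be roughly thermoneutral at best, and that the transition state should be central.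

Each of these claims needs its own number. Does a saddle point join the two sides? The calculation finds a single imaginary frequency of 445i cm-1, and along the path the bonds change in one stage. The reacting atoms form a ring of six atoms there, in the endo arrangement.

What about the carbon-carbon contact? The product end of the path sets the scale, with C6-C2 measuring 1.57 Å at the product end of the path. The transition state shows C6-C2 measuring 1.86 Å at the transition state. The forecast of 2.05 Å for C6-C2 was 0.19 Å too long.

The contact to oxygen is read the same way. The product end of the path has C5-O4 measuring 1.46 Å at the product end of the path. The saddle point has C5-O4 measuring 2.06 Å at the transition state, and the forecast of 2.35 Å for C5-O4 was 0.29 Å too long.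

Length alone leaves a question open: how far has each bond come? By bond order is meant the Wiberg bond order in the IAO basis, by charge the IAO charge, at B3LYP-D3(BJ)/def2-SVP. The transition state carries a bond order of 0.60 for C6-C2 at the transition state and a bond order of 0.32 for C5-O4. The same structure also has a bond order of 1.34 for C2-O4, a bond order of 1.19 for C6-C8 and a bond order of 1.23 for C9-C5. Alongside these stands a bond order of 1.61 for C8-C9. C6-C2 has covered 64% of the way to its product bond order, and C5-O4 has covered 36% of the way to its product bond order. On average the two forming bonds stand at 50% of their change in bond order. The blind forecast that the transition state would be central holds: this is a central transition state.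

Then the heights, and the conditions for them have to be fixed beforehand: the level is ωB97M-V/def2-TZVP//B3LYP-D3(BJ)/def2-SVP in the gas phase, the energies are given in electronic energy and a barrier is counted from the separated molecules, unless something else is named. Across the whole step the calculation has a reaction energy of -3.2 kcal/mol at ωB97M-V/def2-TZVP//B3LYP-D3(BJ)/def2-SVP in the gas phase, in electronic energy, between the separate, relaxed molecules of the two sides. What does it cost to bring the two molecules into the shape of the transition state? The electronic distortion energy of partner B at B3LYP-D3(BJ)/def2-SVP in the gas phase, 22.9 kcal/mol, is smaller than that of partner A, 27.8 kcal/mol. What do they get back from each other? Against those costs stands an electronic interaction energy of -33.9 kcal/mol between the two distorted partners at the transition state at B3LYP-D3(BJ)/def2-SVP in the gas phase. With the parts named, how high is the climb itself? The barrier in electronic energy above the separated molecules in the gas phase, always with the saddle point and the minima on both sides as optimised at B3LYP-D3(BJ)/def2-SVP, comes to 16.7 kcal/mol at B3LYP-D3(BJ)/def2-SVP, 22.6 kcal/mol at B3LYP/6-31G(d), 16.2 kcal/mol at PBE0-D3(BJ)/def2-TZVP, 19.5 kcal/mol at ωB97X-D/6-311+G(d,p) and 19.0 kcal/mol at ωB97M-V/def2-TZVP. The blind forecast of 27.0 kcal/mol for the barrier in electronic energy above the separated molecules at ωB97M-V/def2-TZVP//B3LYP-D3(BJ)/def2-SVP in the gas phase was 8.0 kcal/mol too high.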